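Read from left to right, `C[C:2]1=[CH:3][CH:1]=[C:8](c2ccccc2Cl)[CH2:4][S:9](=O)(=O)[CH2:6]1>>C[C:2](/[CH:3]=[CH:1]\[C:8](c1ccccc1Cl)=[CH2:4])=[CH2:6].O=[S:9]=O` places a sulfonyl group between two methylene carbons: S9 carries two oxygens and is bonded to C4 and to C6 in the ring of `CC1=CC=C(c2ccccc2Cl)CS(=O)(=O)C1`.

As drawn, from left to right, this step is a cheletropic loss of sulfur dioxide from a 2,7-dihydrothiepine 1,1-dioxide to a hexa-1,3,5-triene whose middle double bond is cis along the chain.

The ring as drawn has seven atoms: S9, C4, C8, C1, C3, C2 and C6. Next to the methylene carbon C4 stands C8, which bears a chlorophenyl group, with the chlorine on the aryl carbon adjacent to the point of attachment. Next to the methylene carbon C6 stands C2, which bears a methyl group. C1 and C3 each bear one hydrogen and link C8 to C2. The reactant holds two carbon-carbon double bonds, C8-C1 and C3-C2, joined through the single bond C1-C3.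

Two bonds break in this step, C4-S9 and C6-S9, and both are bonds to the sulfur. C4-C8 rises to a double bond, and C2-C6 rises to a double bond. C1-C3 rises to a double bond. C8-C1 drops to a single bond, and C3-C2 drops to a single bond. The open chain of six carbons from C4 to C6 in `[CH2:6]=[C:2](C)/[CH:3]=[CH:1]\[C:8](=[CH2:4])c1ccccc1Cl` is new: C4 and C6 are now methylene ends, and S9 bears its two oxygens alone in `O=S=O`.

Both barriers count from the reactant at its lowest located minimum, at B3LYP-D3(BJ)/def2-SVP in the gas phase, with geometries and harmonic frequencies of that level; in this class one molecule passes through the saddle point. Vibrations keep half a quantum each even at absolute zero: the zero-point energy; its change on the way to the saddle point goes into the barrier. A correction of -2.6 kcal/mol leads from this step's barrier of 20.1 kcal/mol in electronic energy to 17.5 kcal/mol with zero-point energy. -2.7 kcal/mol is the median correction over 109 of the class's steps, and -3.0 kcal/mol to -2.5 kcal/mol holds four in five of them; the step told here lies inside that range. For a further step of the class: its electronic barrier less 2.7 kcal/mol, margin 0.3 kcal/mol: enough in at least four of five counted steps. 20.1 kcal/mol less 2.7 kcal/mol leaves 17.4 kcal/mol; computed: 17.5 kcal/mol; the gap, 0.1 kcal/mol, lies inside the margin. This step's electronic barrier is better taken from ωB97M-V/def2-TZVP, which on the same geometries gives 37.8 kcal/mol.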